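`C/[N:1]=[N+:6](\C)[N-:8]C(=O)C(F)(F)F.C[C:2](CC#N)=[CH2:3]>>C[N:1]1[N:6](C)[N:8](C(=O)C(F)(F)F)[C@@:2](C)(CC#N)[CH2:3]1`

`CC(=O)[N-:8]/[N+:6](C)=[N:1]/C.C[C:2](CC#N)=[CH2:3]>>CC(=O)[N:8]1[N:6](C)[N:1](C)[CH2:3][C@:2]1(C)CC#N`

One class holds both reactions shown: taken from left to right as drawn, either one is a 1,3-dipolar cycloaddition of an azimine to an alkene.

Same in the trifluoroacetyl member and the acetyl member: the alkene, with a methyl and a cyanomethyl group on C2 and a methylene end at C3, and the azimine chain N1, N6, N8, with a methyl on N1 and another on N6. Left-hand side of each member: two separate molecules, the azimine and the alkene. The azimine is open-chain, drawn with a double bond N1-N6, a formal plus on N6 and a formal minus on N8. Right-hand side of each member: one molecule, a saturated five-membered ring of N1, N6, N8, C2 and C3, with no formal charges left. New on the right in both: N1-C3 and N8-C2, the two bonds that join the molecules. N1-N6 drops to a single bond, and C3-C2 drops to a single bond. No bond between these labelled atoms is gone entirely. The one changed group is the acyl group on N8: trifluoroacetyl in the trifluoroacetyl member, acetyl in the acetyl member. Its carbonyl carbon is bonded directly to N8 on both sides, and N8 is an atom whose bonds change, the end of the new bond N8-C2. The part that differs, trifluoromethyl against methyl, stands on that carbonyl carbon, one atom removed from N8.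

Gas phase and electronic energy are common to the four reaction energies; the same structures, those optimised at B3LYP-D3(BJ)/def2-SVP, are used at both levels; for both members the reaction energy is taken between the separate, relaxed molecules of the two sides, right-hand side less left-hand side; lower means more negative or less positive, and a lower member is named only where the two differ by more than 1.0 kcal/mol. At B3LYP-D3(BJ)/def2-SVP, -46.5 kcal/mol is computed as the reaction energy of the trifluoroacetyl member, -45.3 kcal/mol as that of the acetyl member; the difference comes to 1.2 kcal/mol, and the lower value belongs to the trifluoroacetyl member. The trifluoroacetyl member has a reaction energy of -45.9 kcal/mol at ωB97M-V/def2-TZVP, the acetyl member one of -46.6 kcal/mol: a difference of 0.7 kcal/mol, too close to call. The difference, the acetyl member's reaction energy less the trifluoroacetyl member's, is itself a reaction energy: that of a formal exchange, the acetyl member's reaction run forwards and the trifluoroacetyl member's run backwards. From B3LYP-D3(BJ)/def2-SVP to ωB97M-V/def2-TZVP, +0.6 kcal/mol is the shift of the trifluoroacetyl member's reaction energy and -1.3 kcal/mol that of the acetyl member's; that takes the difference from +1.2 kcal/mol to -0.7 kcal/mol: a change of 1.9 kcal/mol. From 222 reactions of this class 300 pairs were formed and counted: this change of level shifts a reaction energy by 1.4 kcal/mol and the difference within a pair by 0.8 kcal/mol, median sizes; in eight pairs out of ten the difference changes by at most 1.4 kcal/mol; ranking is possible at B3LYP-D3(BJ)/def2-SVP for 235 pairs: at ωB97M-V/def2-TZVP the ranking comes out the same in 214, opposite in none, too close to call in 21; the pairs counted for the class include this pair. In the case of one more pair from this class, the difference at B3LYP-D3(BJ)/def2-SVP serves as the estimate at ωB97M-V/def2-TZVP, to within 1.4 kcal/mol eight times out of ten; the lower member stays the lower in 214 of 235 pairs that can be ranked; single reaction energies are shifted more, but less than twice as much: 1.4 kcal/mol against 0.8 kcal/mol in the median; the 1.4 kcal/mol reflects how the differences scatter, not how accurate either level is. This pair: a change of 1.9 kcal/mol in the difference, outside the 1.4 kcal/mol that covers eight pairs in ten; the ranking that can be given at B3LYP-D3(BJ)/def2-SVP, with the trifluoroacetyl member lower, is too close to call at ωB97M-V/def2-TZVP.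

How often such an estimate holds was counted on some computed cases of the class; for further cases it may hold less often.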